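`NC(=O)[CH2:11]/[CH:5]=[CH:10]\[CH:6]=[CH:7]/[CH:8]=[CH2:4]>>NC(=O)/[CH:11]=[CH:5]/[CH:10]=[CH:6]\[CH:7]=[CH:8]/[CH3:4]`

`FC(F)(F)O[CH2:11]/[CH:5]=[CH:10]\[CH:6]=[CH:7]/[CH:8]=[CH2:4]>>FC(F)(F)O/[CH:11]=[CH:5]/[CH:10]=[CH:6]\[CH:7]=[CH:8]/[CH3:4]`

One class holds both reactions shown: taken from left to right as drawn, either one is a [1,7]-sigmatropic hydrogen shift.

The carbamoyl member and the trifluoromethoxy member share one chain of seven carbons, linked in the order C11, C5, C10, C6, C7, C8, C4. On the left-hand side of each, C11 is a saturated carbon that bears H11, and C4 is a methylene end. On the right-hand side of each, C11 is a carbon of a double bond, and C4 is a methyl end that bears the former H11. C4-H11 forms and C11-H11 breaks. Along the chain, C11-C5, C10-C6 and C7-C8 each rise to a double bond. C5-C10, C6-C7 and C8-C4 each drop to a single bond. The one group that is changed sits on C11. In the carbamoyl member it is the carbamoyl group, joined to C11 through its carbon. In the trifluoromethoxy member it is the trifluoromethoxy group, joined to C11 through its oxygen. On both sides of both reactions the group stands directly on C11, an atom whose bonds change, at the opposite end of the chain from C4.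

Gas phase and electronic energy are common to the four reaction energies; at neither level is a structure relaxed again: reactants and products stand as optimised at B3LYP-D3(BJ)/def2-SVP; one definition serves both members: right-hand side less left-hand side, taken between the reactant and the product, each at its lowest located minimum; lower means more negative or less positive, and a lower member is named only where the two differ by more than 1.0 kcal/mol.

At B3LYP-D3(BJ)/def2-SVP, -5.1 kcal/mol is computed as the reaction energy of the carbamoyl member, -4.0 kcal/mol as that of the trifluoromethoxy member; the two differ by 1.1 kcal/mol, with the carbamoyl member the lower.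

The reaction energies at ωB97M-V/def2-TZVP are -3.2 kcal/mol (the carbamoyl member) and -3.3 kcal/mol (the trifluoromethoxy member); neither is named as the lower, since 0.1 kcal/mol is too close to call.

Subtracting the carbamoyl member's reaction energy from the trifluoromethoxy member's gives the energy of a formal exchange: the trifluoromethoxy member's reaction forwards, the carbamoyl member's backwards.

The step from B3LYP-D3(BJ)/def2-SVP to ωB97M-V/def2-TZVP changes the reaction energy of the carbamoyl member by +1.9 kcal/mol and that of the trifluoromethoxy member by +0.7 kcal/mol; the difference was +1.1 kcal/mol and becomes -0.1 kcal/mol: a change of 1.2 kcal/mol.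

From 66 reactions of this class 164 pairs were formed and counted: by size, reaction energies shift by 0.7 kcal/mol in the median and differences change by 1.2 kcal/mol; eight in ten differences change by no more than 2.3 kcal/mol; ranking is possible at B3LYP-D3(BJ)/def2-SVP for 96 pairs: at ωB97M-V/def2-TZVP the ranking comes out the same in 80, opposite in none, too close to call in 16; that count includes this pair.

Looking ahead to the next pair of this class, take the difference as it stands at B3LYP-D3(BJ)/def2-SVP and use that value at ωB97M-V/def2-TZVP: eight pairs out of ten stay within 2.3 kcal/mol; the lower member stays the lower in 80 of 96 pairs that can be ranked; single reaction energies are shifted no more than differences in this class: 0.7 kcal/mol against 1.2 kcal/mol in the median; the accuracy of either level is not what these counts test.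

The rule, applied to this pair, misses by 1.2 kcal/mol, within the 2.3 kcal/mol allowed; at B3LYP-D3(BJ)/def2-SVP the lower reaction energy belongs to the carbamoyl member; at ωB97M-V/def2-TZVP the call is too close.

How often such an estimate holds was counted on some computed cases of the class; for further cases it may hold less often.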